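For the reaction `Fc1cccc([C:2]#[N+:4][S-:5])c1.CC(C)(C)[C:6]#[CH:3]>>CC(C)(C)[c:6]1[s:5][n:4][c:2](-c2cccc(F)c2)[cH:3]1`, which bonds change and what barrier does the calculation give for the step?

Two bonds form, C2-C3 and S5-C6, and nothing has to be broken outright: C2-N4 and C3-C6, each a triple bond as drawn in its reactant, drop in order and stay on as bonds of the new ring. Take the nitrile sulfide. Its three-atom chain runs from C2 through N4 to S5, and as drawn N4 carries a formal positive charge and S5 a formal negative one. C2 bears the fluorophenyl ring, whose fluorine stands meta to that attachment. The partner is a terminal alkyne, tert-butylacetylene: C6 carries the tert-butyl group, and C3 carries the alkyne's one hydrogen. The chain has two ends, C2 and S5, and the alkyne offers two carbons, C3 and C6. Each end of the chain takes one alkyne carbon, so a ring closes. The drawing fixes the pairing: C2 goes to C3, and S5 goes to C6. Counting round the product gives S5, N4, C2, C3, C6 and back to S5, a ring of five atoms, an isothiazole. In it the tert-butyl group stands on C6 beside the sulfur, the fluorophenyl ring stands on C2 beside the nitrogen, and C3 keeps its hydrogen between the two substituted carbons. N4 and S5 stay bonded to each other throughout, and the formal charges of the nitrile sulfide are gone in the drawn product. No atom leaves and no hydrogen moves: every atom of both reactants ends up in the isothiazole, and both new bonds form in the same step. The fluorine and the tert-butyl group take no part in the bond changes as drawn.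

Each number in a solvent rests on single points at the gas-phase geometries, in electronic energy at B3LYP-D3(BJ)/def2-SVP, and is set against the gas phase; the barrier is counted from the complex of the two partners; up to 0.5 kcal/mol counts as about the same. The calculation gives this step a barrier of 14.0 kcal/mol in the gas phase. The conductor-like model raises the barrier by 1.2 kcal/mol in acetonitrile and raises it by 0.6 kcal/mol in toluene. SMD raises the barrier by 1.2 kcal/mol in acetonitrile and raises it by 0.8 kcal/mol in toluene. For each solvent the two continuum models, the conductor-like one and SMD, give barriers within 0.5 kcal/mol of each other. The charges are IAO charges. As drawn, the labelled atoms are C2, N4 and S5 of the nitrile sulfide chain and the alkyne carbons C3 and C6; at them C2-C3 and S5-C6 form, while C2-N4 and C3-C6 drop in order. The labelled atoms bear about as much charge, whatever its sign, at the transition state as at the reactant end of the path. In every 100 steps computed alike whose labelled atoms bear about as much charge, signs aside, at the transition state, acetonitrile in the conductor-like model lowers the barrier in 46, raises it in 18 and leaves it about the same in 36: this step belongs to the 18 with the higher barrier; in SMD acetonitrile raises this step's barrier.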